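How high is the barrier for this step, and how long are the two changing bonds at the transition state?

Let us begin with what the forecaster could see. It had the structures and the bonds that change, and it saw no number from the calculation. Here is the reaction as drawn: `C1/C(=C/c2cc3c(ccc(c3)C)n[c:3]2[Cl:6])C(OC=1c1c(cc(C)cc1)C)=O.[O-:8][c:1]1ccccc1>>c12cc([c:3]([O:8][c:1]3ccccc3)nc1ccc(C)c2)/C=C1/C=C(OC1=O)c1c(C)cc(cc1)C.[Cl-:6]`. The change drawn is an attack by an anionic nucleophile on an aromatic carbon that bears a halogen.

Read the drawing slowly. In the substrate, the ring carbon C3 bears Cl6. In the phenoxide, the negative charge is drawn on O8, which is bonded to C1. In the product, C3 bears O8, and O8 stays bonded to C1, with chloride as the second product. So C3-O8 forms and C3-Cl6 breaks.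

Now the forecaster's reasoning. It reasoned that the ring nitrogen beside C3 should take up negative charge directly. It also argued that charge could spread through the vinyl link into the lactone carbonyl, which should lower the cost of addition. Against that, the forecaster judged phenoxide a rather weak nucleophile in the gas phase, with its charge well stabilised. It weighed these two arguments to reach a number for the barrier.

For the bonds, the forecaster reasoned that chloride should leave easily, and that addition should control the barrier. It expected the new carbon-oxygen bond to be long and well stretched at the highest point. The forecaster thought C3-Cl6 should lengthen because the ring carbon would pyramidalise. It assumed the good leaving group would make the change nearly concerted.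

Now we can turn to the calculation. Behind the energies and geometries stands OrbMol v2 (a neural network potential). For this step, numbers mean gas-phase electronic energy, measured from the partners' complex.

Take the energies of the step first. The step as a whole comes with a reaction energy of -23.5 kcal/mol from one end of the path to the other, with the products still together as one complex. The climb comes out as an 11.7 kcal/mol barrier. The blind forecast of 14.0 kcal/mol for the barrier lies 2.3 kcal/mol over the calculated value. The barrier counts from a single conformer and arrangement of the partners, and a lower one is not ruled out.

Next come the bonds themselves, and one convention is needed for them. Bond orders (Wiberg) and charges come from GFN2-xTB. The saddle point carries C3-O8 with a bond order of 0.48 at the saddle, C3-Cl6 with a bond order of 0.89 and C1-O8 with a bond order of 1.18.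

Lengths are the last question, and we can take the forming bond before the breaking one. The computed saddle point shows C3-O8 at 1.81 Å in the transition state. The forecast of 1.90 Å for C3-O8 is 0.09 Å longer than the calculated value. For comparison, the product shows C3-O8 at 1.36 Å at the path's product end.

Now look at the other bond, beginning with the reactant, which has C3-Cl6 at 1.76 Å at the reactant end of the path. The saddle point has C3-Cl6 at 1.80 Å at the saddle. The guess of 1.95 Å for C3-Cl6 is 0.15 Å longer than the calculated value. The potential imitates ωB97M-V in def2-TZVPD. A shift fitted to DFT on steps of this kind lowered the energy of the saddle point by three tenths of a kcal/mol.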